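Let us start with what the drawing gives us. The reactant is `C=C(C)C/C=C/O`, and with labels it reads `C[C:9](=[CH2:3])[CH2:7]/[CH:5]=[CH:2]/O`. C2 is an alkene carbon that carries the hydroxy group and the hydrogen H2. Its alkene partner is C5, which is joined to the methylene carbon C7. C7 is joined to C9, and C9 bears a methyl group and the terminal methylene carbon C3. If we count round, C3, C9, C7, C5, C2 and H2 make a ring of six atoms.

Now the bonds. C3-H2 forms, H2-C2 breaks, and C7-C5 breaks. In the drawn structures C9-C7 rises to a double bond, C5-C2 rises to a triple bond, and C3-C9 drops to a single bond. Two molecules leave: `C=C(C)C` and `C#CO`.

What would one expect from the structures alone? The forecaster reasoned that a hydrogen on an alkene carbon is strongly held and is not activated as an allylic one would be. It reasoned that turning that carbon into a triple-bond carbon is a demanding reorganisation. The hydroxy group was thought to help the carbon that gives up the hydrogen, but the forecaster held that it also makes the alkyne product costly. The forecaster concluded that the step should be strongly uphill with a high barrier. The forecaster inferred that the transition state should therefore lie late. On the sequence, the forecaster pictured C7-C5 as stretched while the hydrogen would still sit roughly midway, so it expected C7-C5 to change before C3-H2. It expected a single transition state and no intermediate.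

Two conventions go on the board before we walk the path. For energies, barriers are counted from the minimum at the reactant end of the path; unless something else is named they are given in electronic energy, in the gas phase, at B3LYP-D3(BJ)/def2-SVP. For bonds, by bond order is meant the Wiberg bond order in the IAO basis.

We begin near the reactant end and look at the three bonds that are made or broken: at 26% of the stretch of the path in which the bonds change the electronic energy at B3LYP-D3(BJ)/def2-SVP in the gas phase is 44.4 kcal/mol above the minimum at the reactant end of the path, with C3-H2 at 1.77 Å (bond order 0.08), H2-C2 at 1.08 Å (0.84), C7-C5 at 1.87 Å (0.86).

Next we ask where the top is. The calculation places it as follows: the transition state lies at 63% of the stretch of the path in which the bonds change. On its position, the blind forecast that the transition state would be late holds: judged by how far the bond changes have come, the transition state is late.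

How high is it? The calculation gives a 76.4 kcal/mol barrier in electronic energy above the minimum at the reactant end of the path at B3LYP-D3(BJ)/def2-SVP in the gas phase. Beside it stands an 81.0 kcal/mol barrier in electronic energy above the minimum at the reactant end of the path at ωB97M-V/def2-TZVP//B3LYP-D3(BJ)/def2-SVP in the gas phase. On the height, the blind forecast of 52.0 kcal/mol for the barrier in electronic energy above the minimum at the reactant end of the path at B3LYP-D3(BJ)/def2-SVP in the gas phase came out 24.4 kcal/mol too low.

Do the three bonds change one after the other? The calculation finds that C7-C5 is half changed at 57% of the stretch of the path in which the bonds change, and that C3-H2 is half changed at 58% of that stretch. On the sequence, the blind forecast that C7-C5 would change before C3-H2 along the path stays open: the calculation does not settle it.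

How many stages does the path have? On its shape, the forecast that the path would run in one stage holds: the path runs in one stage.

Finally we go to the product end and look at the same three distances, where the two fragments are separating: at 99% of the stretch of the path in which the bonds change the electronic energy at B3LYP-D3(BJ)/def2-SVP in the gas phase is 63.6 kcal/mol above the minimum at the reactant end of the path, with C3-H2 at 1.11 Å (bond order 0.90), H2-C2 at 2.05 Å (0.04), C7-C5 at 2.45 Å (0.07).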